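A para-bromophenyl group sits on one end of this molecule and a benzoyl group on the other. The reaction as drawn is `Brc1ccc([C:5]#[N+:6][N-:2][C:9](c2ccccc2)=[O:8])cc1>>Brc1ccc(-[c:5]2[o:8][c:9](-c3ccccc3)[n:2][n:6]2)cc1`. The step drawn here, read from left to right, is a ring closure of an N-acyl nitrile imine to a 1,3,4-oxadiazole.

In the reactant, C5 carries the para-bromophenyl ring and is drawn with a triple bond to N6. N6 bears the formal plus charge and is joined by a single bond to N2, which bears the formal minus charge. N2 is bonded to C9, the carbonyl carbon, and C9 carries the plain phenyl ring and a double bond to O8. Read along the backbone, the atoms run C5, N6, N2, C9, O8: an open chain of five atoms with C5 at one end and O8 at the other. None of the five carries a hydrogen. The bromine stands para to the ring carbon attached to C5, and no bond to it changes.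

One new bond is needed: C5-O8 forms and joins the two ends of the chain. Nothing breaks, and no atom leaves the molecule. The other three changes are changes of bond order as drawn. C5-N6 goes from a triple bond to a double bond. C9-O8 drops to a single bond. N2-C9 rises to a double bond. The product is a five-membered ring with two nitrogens and one oxygen, and it has no formal charges. In it, C5 bears O8, N6 and the para-bromophenyl ring, while C9 bears O8, N2 and the phenyl ring.

On geometries from B3LYP-D3(BJ)/def2-SVP throughout: electronic energies in the gas phase, with barriers from the reactant at its lowest located minimum. From B3LYP-D3(BJ)/def2-SVP to B3LYP-D3(BJ)/def2-TZVP this step's barrier goes from 6.3 kcal/mol to 6.2 kcal/mol: by -0.1 kcal/mol. For that change the class's median is -0.2 kcal/mol over 97 steps computed alike; eight of ten lie between -0.9 kcal/mol and -0.1 kcal/mol; this step lies at the upper edge of that span. The class's median move, -0.2 kcal/mol, is small: what counts on a next step of this class computed alike is the allowance: the barrier at B3LYP-D3(BJ)/def2-SVP with the median added came within 0.7 kcal/mol of the barrier at B3LYP-D3(BJ)/def2-TZVP in eight of ten or more of these steps. On this step itself 6.3 kcal/mol with the median added gives 6.1 kcal/mol, 0.1 kcal/mol from the 6.2 kcal/mol at B3LYP-D3(BJ)/def2-TZVP: within that allowance; taken as it is, the barrier at B3LYP-D3(BJ)/def2-SVP misses that at B3LYP-D3(BJ)/def2-TZVP by 0.1 kcal/mol; this step is one of the 97 steps counted.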